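A: The step as drawn is `CS[C:3](=[S:8])[O:1][c:7]1ccccc1C(C)C>>CS[C:3]([S:8][c:7]1ccccc1C(C)C)=[O:1]`. C7 is a carbon of the aryl ring, which has six carbon atoms, and the isopropyl group stands on the ring carbon next to C7. O1 joins C7 to C3, and C3 also carries S8 and a methylthio group.

B: And on the other side of the arrow?

A: S8 now links C3 to the ring, and C3 keeps its methylthio group. C7-S8 forms and C7-O1 breaks. In the drawing, O1-C3 rises to a double bond and C3-S8 drops to a single bond.

B: What class of step is that?

A: As drawn, from left to right, this step is a 1,3 shift of an aryl group from oxygen to sulfur in O-aryl thiono compounds.

B: Then the open questions are these. How high is the saddle point between the two structures? Which kind of energy do we quote, at which level, and counted from where? And does the barrier stay one number once the level or the medium changes?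

A: First the convention: unless the sentence names something else, read every energy as electronic energy at ωB97M-V/def2-TZVP on geometries from B3LYP-D3(BJ)/def2-SVP in the gas phase and every barrier as measured from the reactant at its lowest located minimum. The calculation assigns the step a barrier that comes to 42.2 kcal/mol above the reactant at its lowest located minimum, in electronic energy at ωB97M-V/def2-TZVP//B3LYP-D3(BJ)/def2-SVP in the gas phase.

B: What do other levels give on those same geometries?

A: Level after level on the same structures (the saddle point and the minima on both sides, from B3LYP-D3(BJ)/def2-SVP), the barrier in electronic energy above the reactant at its lowest located minimum in the gas phase reads 39.9 kcal/mol at B3LYP-D3(BJ)/def2-SVP, 37.9 kcal/mol at B3LYP-D3(BJ)/def2-TZVP, 41.2 kcal/mol at PBE0-D3(BJ)/def2-SVP, 42.8 kcal/mol at ωB97X-D/def2-TZVP and 42.2 kcal/mol at ωB97M-V/def2-TZVP.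

B: Against the level of the geometries, how far does each one move?

A: With B3LYP-D3(BJ)/def2-SVP as the reference, B3LYP-D3(BJ)/def2-TZVP//B3LYP-D3(BJ)/def2-SVP gives a barrier, counted from the reactant at its lowest located minimum, that is 2.0 kcal/mol lower, in electronic energy in the gas phase. Next, with B3LYP-D3(BJ)/def2-SVP as the reference, PBE0-D3(BJ)/def2-SVP//B3LYP-D3(BJ)/def2-SVP gives a barrier, counted from the reactant at its lowest located minimum, that is 1.3 kcal/mol higher, in electronic energy in the gas phase. Then, with B3LYP-D3(BJ)/def2-SVP as the reference, ωB97X-D/def2-TZVP//B3LYP-D3(BJ)/def2-SVP gives a barrier, counted from the reactant at its lowest located minimum, that is 2.9 kcal/mol higher, in electronic energy in the gas phase.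

B: Now the medium. What does a continuum solvent do to the number?

A: Take the polar-free question aside and start with one solvent: the barrier, counted from the reactant at its lowest located minimum, rises by 1.1 kcal/mol on the way from the gas phase into a conductor-like polarizable continuum model of acetonitrile, at B3LYP-D3(BJ)/def2-SVP, in electronic energy. Its second model comes next: the barrier, counted from the reactant at its lowest located minimum, rises by 1.1 kcal/mol on the way from the gas phase into the SMD (solvation model based on density) continuum model of acetonitrile, at B3LYP-D3(BJ)/def2-SVP, in electronic energy.

B: And the other solvent?

A: The barrier, counted from the reactant at its lowest located minimum, moves by 0.5 kcal/mol on the way from the gas phase into a conductor-like polarizable continuum model of toluene, at B3LYP-D3(BJ)/def2-SVP, in electronic energy: the two values count as about the same. Then, the barrier, counted from the reactant at its lowest located minimum, moves by 0.6 kcal/mol on the way from the gas phase into the SMD (solvation model based on density) continuum model of toluene, at B3LYP-D3(BJ)/def2-SVP, in electronic energy: the two values count as about the same.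

B: Where does the step lead, once the saddle point is crossed?

A: The path shows a reaction energy of -13.1 kcal/mol between the minima at the two ends of the path, in electronic energy at B3LYP-D3(BJ)/def2-SVP in the gas phase. The step has a reaction energy of -13.9 kcal/mol between the minima at the two ends of the path, in electronic energy at ωB97M-V/def2-TZVP//B3LYP-D3(BJ)/def2-SVP in the gas phase.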